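Which bonds have to be made and broken in `[H]/N=C\[C:8](O)=[C:3](\[CH:7]=C)[NH2:1]>>[H]/N=C\[C:8](O)([CH:7]=C)[C-:3]=[NH2+:1]`? C8-C7 forms. C3-C7 breaks. Steps of two public data sets, computed anew, with the same pattern of forming, breaking and order-changing bonds between the same elements make up its class.

What is the reactant? It is an open-chain molecule with a carbon-carbon double bond between C8 and C3 and no formal charge on any atom. C8 bears a hydroxyl group and an imine group, joined through the imine carbon, whose nitrogen carries one hydrogen. C3 bears an amino group through N1 and a vinyl group through C7. C7 carries one hydrogen and a double bond to a terminal methylene carbon.

Which group changes its carbon? The vinyl group does. It is bound through C7 to C3 in the reactant and through the same atom, C7, to C8 in the product. C3 and C8 are neighbours, so the group passes between adjacent atoms. The hydroxyl, imine and amino groups stay on the atoms that bear them in the reactant.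

Which other bonds change? Two bonds keep their atoms and change their order: C8-C3 drops to a single bond, and C3-N1 rises to a double bond.

What is new in the product? C8 has four single-bonded neighbours: the oxygen of the hydroxyl group, the imine carbon, C7 and C3. C3 has two neighbours, C8 and N1, and a formal negative charge. N1 keeps its two hydrogens and has a formal positive charge.

What do the reacting atoms form at the saddle point? There, three of the four labelled atoms form a ring, and a bond that changes, C3-N1, lies outside it.

Gas phase, electronic energies, barriers from the minimum at the reactant end of the path; the geometries come from B3LYP-D3(BJ)/def2-SVP. This step's barrier is 69.6 kcal/mol at B3LYP/def2-SVP and 69.9 kcal/mol at B3LYP-D3(BJ)/def2-SVP: it moves by +0.3 kcal/mol. Among the 116 steps of its class computed alike the median move is -0.1 kcal/mol; between -0.6 kcal/mol and +0.3 kcal/mol lie eight of ten: this step lies at the upper edge of that span. Between B3LYP/def2-SVP and B3LYP-D3(BJ)/def2-SVP the class's median move is small, -0.1 kcal/mol: on a next step of this class computed alike it is the allowance that counts: 0.5 kcal/mol around the barrier at B3LYP/def2-SVP with the median added, as in eight of ten or more of these steps. On this step itself 69.6 kcal/mol with the median added gives 69.5 kcal/mol, 0.4 kcal/mol from the 69.9 kcal/mol at B3LYP-D3(BJ)/def2-SVP: within that allowance; with nothing added the two barriers lie 0.3 kcal/mol apart; this step is one of the 116 steps counted.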